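`C[C@@H:6]1[S:1][CH:4]=[C:7]1c1c(F)c(F)c(F)c(F)c1F`

Which bonds change in the step below, and what can be said of its barrier and of the barrier of a further step of its class?

A methyl group and one hydrogen sit on C6, a pentafluorophenyl group sits on the neighbouring C7, and C4 bears one hydrogen. The reaction as drawn is `C[C@@H:6]1[S:1][CH:4]=[C:7]1c1c(F)c(F)c(F)c(F)c1F>>C/[CH:6]=[C:7](\c1c(F)c(F)c(F)c(F)c1F)[CH:4]=[S:1]`. The step drawn here, read from left to right, is a four-electron ring opening of a 2H-thiete.

The reactant holds a four-membered ring of S1, C4, C7 and C6, and the one double bond of that ring joins C4 and C7. Sulfur carries two single bonds here. C6 is a stereocentre in the reactant and no stereocentre in the product. Neither structure carries a formal charge.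

In the step, S1-C6 breaks and the ring opens. No new bond appears between atoms that were unbonded. S1-C4 rises to a double bond, which makes the product an open-chain thioaldehyde with S1 bonded to C4 alone. C7-C6 rises to a double bond. C4-C7 drops to a single bond, and this single bond links the two double bonds of the product. As drawn, the methyl group on C6 and the pentafluorophenyl group on C7 stand on one side of the C7-C6 double bond, while C4 and the hydrogen on C6 stand on the other.

Every barrier is taken from the reactant at its lowest located minimum; one level serves throughout, B3LYP-D3(BJ)/def2-SVP, and the energies are electronic; a solvent model enters by single points alone, on the geometries optimised in the gas phase. This step has a barrier of 22.7 kcal/mol in the gas phase and one of 22.0 kcal/mol in a conductor-like polarizable continuum model of toluene: a change of -0.7 kcal/mol. Among the steps counted for the class, 106 in all, eight of ten shifts lie from -1.1 kcal/mol to -0.1 kcal/mol, around a median of -0.6 kcal/mol; this step is one of the counted; it lies within that span. Where a further step of this class comes in, the class's rule gives that step's barrier in the conductor-like model of toluene as the one in the gas phase less 0.6 kcal/mol, in most cases within 0.5 kcal/mol (so far does the span reach from its median); the margin takes up the spread of the shift: how near a continuum model comes to a real solvent is another matter; the margin of this class is larger than half of its median shift (0.5 kcal/mol against 0.6 kcal/mol): in eight of ten counted steps the barrier shifts the same way, by -1.1 kcal/mol at one end and -0.1 kcal/mol at the other, so the class gives the direction and not the size. Taking this step as the case, 22.7 kcal/mol less 0.6 kcal/mol is 22.1 kcal/mol; the barrier computed in the conductor-like model of toluene is 22.0 kcal/mol, and that leaves 0.1 kcal/mol, inside the margin; without the 0.6 kcal/mol of the rule the gap is 0.7 kcal/mol.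

How often such an estimate holds was counted on some computed cases of the class; for further cases it may hold less often.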